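The forecaster thought of a bare anion meeting a neutral bromide on first sight. I write the step down before going further: `c1([c:1]([O-:7])ccc(/C=C2/C(c3ccccc3OC2)=O)c1)N.c1cc(F)ccc1[CH2:8][Br:3]>>c1(cc[c:1]([O:7][CH2:8]c2ccc(cc2)F)c(c1)N)/C=C1\COc2c(C1=O)cccc2.[Br-:3]`. The change drawn is a halide displacement at carbon by an aryloxide.

I read the drawing. The substrate is the anion, with O7 on ring carbon C1 and the amino group on the next ring carbon. The fluorobenzyl bromide carries C8 and Br3, and its fluorine stands para to the carbon that bears C8. One bond forms: O7-C8. One bond breaks: C8-Br3. The product side shows an ether and a bromide ion. I commit to that reading.

Now the forecaster's case for the barrier. The forecaster pictured O7 attacking C8 in one step with bromide leaving. The forecaster reasoned that bromide was an excellent leaving group. It judged the benzylic carbon to be open to attack. The adjacent ring should stabilise the transition state, and the para fluorine should change little. The forecaster argued that phenoxide was a weaker nucleophile than an alkoxide, but that it was strong enough to react readily with a benzylic bromide. It thought the ortho amino group might hold some charge back. The forecaster concluded that a positive barrier should remain even in an exothermic step.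

Then the lengths. An exothermic step should have a somewhat early transition state. The forecaster expected C8-Br3 to be stretched there. It expected O7-C8 to be longer than a finished ether bond.

Now I turn to the calculation. Behind geometries and energies stands OrbMol v2, which is a neural network potential. For everything below, gas-phase electronic energy is meant, measured from the two partners' complex, except where stated.

How high is the step? The step carries a barrier of 16.5 kcal/mol. The blind forecast of 10.5 kcal/mol for the barrier was 6.0 kcal/mol too low. The path started from one starting conformer.

Next I look at the transition state itself. GFN2-xTB yielded charges and Wiberg bond orders. The substrate has given up charge at the transition state, and the fluorobenzyl bromide has taken up charge at the transition state. For the two reacting bonds I find an O7-C8 bond order of 0.30 at the saddle point beside a C8-Br3 bond order of 0.43. The link from the oxygen to its ring shows a C1-O7 bond order of 1.31.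

Now the breaking bond in ångströms. The reactant has C8-Br3 measuring 1.98 Å in the path's first minimum. The saddle point has C8-Br3 measuring 2.52 Å in the transition state. The guess of 2.40 Å for C8-Br3 came out 0.12 Å too short.

One bond remains. The product has an O7-C8 length of 1.45 Å at the product end of the path. The saddle point has O7-C8 at 2.06 Å at the saddle point. The guess of 2.05 Å for O7-C8 turned out 0.01 Å too short. The potential mimics ωB97M-V with def2-TZVPD.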